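What does it cost this aryl radical to bond to its own allyl group? The reaction as drawn: `C1CCc2ccccc2N1S(c1ccc([c:4]c1)OC[CH:1]=[CH2:9])(=O)=O>>C1[C@H:1]([CH2:9])[c:4]2c(ccc(c2)S(N2CCCc3ccccc23)(=O)=O)O1`. What happens here is a closure of a five-membered ring by an aryl radical onto an allyl group.

Notes on the structures. The radical centre is C4, a ring carbon with the oxygen-bearing ring carbon as one neighbour. That oxygen carries the allyl group: a methylene, then C1, then the terminal C9. C1 is the inner alkene carbon. The sulfonamide group sits meta to C4, and its nitrogen belongs to a fused six-membered ring.

One bond forms, C1-C4, and none breaks. The C9-C1 double bond drops to a single bond, and in the product C9 is a methylene radical while C1 is a stereocentre.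

Open points for later me: how close do C1 and C4 sit at the saddle point? How much has C9-C1 stretched there? What is the barrier, and where does the step end?

The transition state has C1-C4 measuring 2.31 Å at the transition state, set against a C1-C4 distance of 1.52 Å at the path's end. Next, the alkene bond: the calculation gives C9-C1 at 1.32 Å in the path's first minimum, a C9-C1 distance of 1.34 Å at the saddle point and a C9-C1 distance of 1.48 Å at the path's end.

On to the energies: barriers count from the starting minimum, in gas-phase electronic energy. A neural network potential named OrbMol v2 gave energies and structures. So how high is the climb? This closure has a 2.5 kcal/mol barrier. And the balance of the step? The ring closure comes with a -34.5 kcal/mol reaction energy, between the minima at either end. The barrier is that of a single initial conformer. The potential approximates ωB97M-V/def2-TZVPD.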